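Phenyl on one reactant, methyl and a furan ring on the other: these are the groups on or next to the reacting atoms in `c1ccc([C:9]#[N+:8][CH2-:2])cc1.C[C:1]#[C:5]c1ccoc1>>C[C:1]1=[C:5](c2ccoc2)[CH2:2][N:8]=[C:9]1c1ccccc1`. The step drawn here, read from left to right, is a 1,3-dipolar cycloaddition of a nitrile ylide to an alkyne. In the ylide, `[CH2-:2][N+:8]#[C:9]c1ccccc1`, C9 carries the phenyl group and is triply bonded to N8, which bears the formal positive charge. N8 is singly bonded to C2, a methylene carbon that bears the formal negative charge. The three atoms C9, N8 and C2 stand in a row, and the two carbons at its ends are the atoms that react. In the alkyne, `C[C:1]#[C:5]c1ccoc1`, a triple bond joins C1 and C5; C1 carries a methyl group, and C5 carries the furan ring, attached through the ring's three-position. Two bonds form: C9-C1 joins the phenyl-bearing carbon to the methyl-bearing carbon, and C2-C5 joins the methylene carbon to the furan-bearing carbon. What is new in the product, `C[C:1]1=[C:5](c2ccoc2)[CH2:2][N:8]=[C:9]1c1ccccc1`, is a five-membered ring of C1, C5, C2, N8 and C9. C1-C5, a triple bond in the alkyne, is a ring double bond here, and the triple bond of the ylide appears as a ring double bond between C9 and N8. C2 is a ring methylene between C5 and N8, and neither formal charge remains. On geometries from B3LYP-D3(BJ)/def2-SVP throughout: electronic energies in the gas phase, with barriers from the separated molecules. This step's barrier reads 11.8 kcal/mol at M06-2X/def2-TZVP and 11.0 kcal/mol at ωB97M-V/def2-TZVP, a move by -0.8 kcal/mol. For that change the class's median is -0.4 kcal/mol over 143 steps computed alike; eight of ten lie between -0.7 kcal/mol and 0.0 kcal/mol; this step lies under the lower end of that span. A small median move, -0.4 kcal/mol: the allowance is what to mind; take the barrier at M06-2X/def2-TZVP of a next step computed alike and add the median of its class; the barrier at ωB97M-V/def2-TZVP should lie within 0.4 kcal/mol of that: eight of ten or more of the counted steps lay inside. This step's own barriers, 11.8 kcal/mol at M06-2X/def2-TZVP and 11.0 kcal/mol at ωB97M-V/def2-TZVP, differ by 0.8 kcal/mol; adding the median gives 11.4 kcal/mol and leaves 0.4 kcal/mol: within the allowance; the allowance is the longer of the span's two sides from the median, so a step beyond the end nearer the median can still lie within the allowance. The 143 steps counted include this step.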